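Student: In `CC(C)(C)[N+:9](=[CH2:3])[O-:2].C1CC1[C:6]#[CH:1]>>CC(C)(C)[N:9]1[CH2:3][CH:1]=[C:6](C2CC2)[O:2]1`, which bonds change, where does the transition state lie, and how high is it?

Tutor: The bonds to make are C3-C1 and O2-C6, and the drawing marks none as breaking. Take it slowly and read the drawing atom by atom. On the left, C3 is a methylene end joined to N9 by a double bond. O2 sits on N9 as well and carries a negative formal charge, while N9 carries a positive one. N9 also bears the tert-butyl group. In the other molecule, C1 is the terminal carbon of the triple bond and holds its one hydrogen. C6 is the inner carbon of that triple bond and bears the cyclopropyl group.

Each new bond links an end of one molecule to an end of the other. C3 and O2 are the outer atoms of the chain C3, N9, O2, and C1 and C6 are the two atoms of the triple bond. C3-N9 drops to a single bond. C1-C6 is drawn triple on the left and double on the right.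

Now follow the right-hand structure round: N9 to C3, C3 to C1, C1 to C6, C6 to O2, and O2 back to N9. The drawn product holds a ring of five atoms. The formal charges on N9 and O2 are gone, and the tert-butyl and cyclopropyl groups stay where they were.

The step drawn here, read from left to right, is a 1,3-dipolar cycloaddition of a nitrone to an alkyne.

We need two conventions for the numbers. For the energies, unless something else is named, barriers are counted from the complex of the two partners and given in electronic energy, in the gas phase, at B3LYP-D3(BJ)/def2-SVP. For the bonds, the bond orders are of Wiberg's kind, in the IAO basis.

Now we can walk along the path from the reactant end. Where does the transition state lie? The transition state is reached at 40% of the stretch of the path in which the bonds change. The atoms to watch there are C3 and C1, and O2 and C6: the point at 40% of the stretch of the path in which the bonds change has an electronic energy at B3LYP-D3(BJ)/def2-SVP in the gas phase of 16.0 kcal/mol above the complex of the two partners, with 2.14 Å for C3-C1 (bond order 0.37), 2.18 Å for O2-C6 (0.28).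

How far have the two forming bonds come at that point? At the transition state the two forming bonds stand, on average, at 32% of their change in bond order; under 40% counts as early and over 60% as late, so it is early; the per cent of the stretch measures something else, the place on the way. Along the path the bonds change in one stage.

How high is the barrier? The calculation gives a 16.0 kcal/mol barrier at B3LYP-D3(BJ)/def2-SVP in the gas phase, in electronic energy, above the complex of the two partners. Beside it stands a 19.1 kcal/mol barrier at ωB97M-V/def2-TZVP//B3LYP-D3(BJ)/def2-SVP in the gas phase, in electronic energy, above the complex of the two partners.

The same two pairs, C3-C1 and O2-C6, are the ones to read on the other side of the top: the point at 99% of the stretch of the path in which the bonds change has an electronic energy at B3LYP-D3(BJ)/def2-SVP in the gas phase of 30.3 kcal/mol below the complex of the two partners, with 1.54 Å for C3-C1 (bond order 0.99), 1.45 Å for O2-C6 (0.97).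

The point at 99% of that stretch is not the path's end: its energy stands 11.1 kcal/mol above the minimum at the product end of the path. The step as a whole has a reaction energy of -41.4 kcal/mol at B3LYP-D3(BJ)/def2-SVP in the gas phase, in electronic energy, between the minima at the two ends of the path.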